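In `[CH:9]#[N+:4][CH2-:5].Cc1ccc([C:7]#[C:6]C)cc1>>Cc1ccc([C:7]2=[C:6](C)[CH2:5][N:4]=[CH:9]2)cc1`, C7 of the alkyne carries a benzene ring with a methyl group para to it, and C6 carries a methyl group. On the other partner, C9 bears one hydrogen and a triple bond to N4, which has the positive formal charge, and C5, a methylene end, bears the negative formal charge.

The step drawn here, read from left to right, is a 1,3-dipolar cycloaddition of a nitrile ylide to an alkyne.

Two new bonds are drawn, C9-C7 and C5-C6. The bonds C7-C6 and C9-N4 are triple on the left and double on the right. The product holds a five-membered ring.

How high is the saddle point on the way to that ring, and what does its height depend on? Which kind of energy is quoted, and from which starting point? Unless something else is named, an energy here is an electronic energy at ωB97M-V/def2-TZVP on geometries from B3LYP-D3(BJ)/def2-SVP in the gas phase, and a barrier is counted from the complex of the two partners. The calculation arrives at a barrier of 16.8 kcal/mol in electronic energy above the complex of the two partners at ωB97M-V/def2-TZVP//B3LYP-D3(BJ)/def2-SVP in the gas phase.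

What happens once zero-point energy enters? The same saddle point then stands at a barrier of 17.0 kcal/mol in electronic energy with zero-point energy above the complex of the two partners at ωB97M-V/def2-TZVP//B3LYP-D3(BJ)/def2-SVP in the gas phase. Going from electronic energy to electronic energy with zero-point energy at B3LYP-D3(BJ)/def2-SVP in the gas phase moves the barrier, counted from the complex of the two partners, by 0.2 kcal/mol, which counts as about the same.

And with enthalpy? The computed value is a barrier of 16.1 kcal/mol in enthalpy above the complex of the two partners at ωB97M-V/def2-TZVP//B3LYP-D3(BJ)/def2-SVP in the gas phase. Going from electronic energy to enthalpy at B3LYP-D3(BJ)/def2-SVP in the gas phase moves the barrier, counted from the complex of the two partners, by 0.7 kcal/mol, which counts as about the same.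

Where does free energy place it? The harmonic treatment yields a barrier of 18.0 kcal/mol in free energy (harmonic, 1 atm) above the complex of the two partners at ωB97M-V/def2-TZVP//B3LYP-D3(BJ)/def2-SVP in the gas phase. Going from electronic energy to free energy (harmonic, 1 atm) at B3LYP-D3(BJ)/def2-SVP in the gas phase raises the barrier, counted from the complex of the two partners, by 1.2 kcal/mol.

The soft vibrations can be treated in another way. The treatment of low modes after Grimme gives each vibration an entropy between that of a harmonic oscillator and that of a free rotor, closer to the rotor the softer the vibration, while zero-point energy and enthalpy stay harmonic. This treatment yields a barrier of 17.7 kcal/mol in free energy (low modes after Grimme, 1 atm) above the complex of the two partners at ωB97M-V/def2-TZVP//B3LYP-D3(BJ)/def2-SVP in the gas phase. Going from electronic energy to free energy (low modes after Grimme, 1 atm) at B3LYP-D3(BJ)/def2-SVP in the gas phase moves the barrier, counted from the complex of the two partners, by 0.9 kcal/mol, which counts as about the same.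

What remains is the standard state. The harmonic treatment now comes to a barrier of 18.0 kcal/mol in free energy (harmonic, 1 M) above the complex of the two partners at ωB97M-V/def2-TZVP//B3LYP-D3(BJ)/def2-SVP in the gas phase. With the low modes treated after Grimme, the calculation has a barrier of 17.7 kcal/mol in free energy (low modes after Grimme, 1 M) above the complex of the two partners at ωB97M-V/def2-TZVP//B3LYP-D3(BJ)/def2-SVP in the gas phase. Going from electronic energy to free energy (harmonic, 1 M) at B3LYP-D3(BJ)/def2-SVP in the gas phase raises the barrier, counted from the complex of the two partners, by 1.2 kcal/mol. Going from electronic energy to free energy (low modes after Grimme, 1 M) at B3LYP-D3(BJ)/def2-SVP in the gas phase moves the barrier, counted from the complex of the two partners, by 0.9 kcal/mol, which counts as about the same.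

How does the electronic barrier vary when the geometries stay as they are and the level of theory changes? On the geometries optimised at B3LYP-D3(BJ)/def2-SVP, the saddle point's and those of the minima on both sides, the barrier in electronic energy above the complex of the two partners in the gas phase comes to 15.9 kcal/mol at B3LYP-D3(BJ)/def2-SVP, 15.2 kcal/mol at B3LYP/6-31G(d), 14.8 kcal/mol at B3LYP-D3(BJ)/6-31G(d), 18.2 kcal/mol at ωB97X-D/6-311+G(d,p) and 16.8 kcal/mol at ωB97M-V/def2-TZVP.

What does each of these levels do against the level of the geometries? Going from B3LYP-D3(BJ)/def2-SVP to B3LYP/6-31G(d)//B3LYP-D3(BJ)/def2-SVP, in electronic energy in the gas phase, moves the barrier, counted from the complex of the two partners, by 0.7 kcal/mol, which counts as about the same. Going from B3LYP-D3(BJ)/def2-SVP to B3LYP-D3(BJ)/6-31G(d)//B3LYP-D3(BJ)/def2-SVP, in electronic energy in the gas phase, lowers the barrier, counted from the complex of the two partners, by 1.1 kcal/mol. Going from B3LYP-D3(BJ)/def2-SVP to ωB97X-D/6-311+G(d,p)//B3LYP-D3(BJ)/def2-SVP, in electronic energy in the gas phase, raises the barrier, counted from the complex of the two partners, by 2.3 kcal/mol.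

Where does the step lead, once the ring has closed?

The path has a reaction energy in electronic energy between the minima at the two ends of the path at B3LYP-D3(BJ)/def2-SVP in the gas phase that comes to -83.5 kcal/mol.

The step has a reaction energy in electronic energy between the minima at the two ends of the path at ωB97M-V/def2-TZVP//B3LYP-D3(BJ)/def2-SVP in the gas phase that comes to -88.8 kcal/mol.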